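In `CC(=O)[N-:5][N+:8](C)=[CH2:3].CO/[CH:2]=[CH:9]/C>>CO[C@@H:2]1[CH2:3][N:8](C)[N:5](C(C)=O)[C@H:9]1C`, an acetyl group sits on N5, a methyl group on N8, a methoxy group on C2 and a methyl group on C9, and C3 is a bare methylene end. As drawn, from left to right, this step is a 1,3-dipolar cycloaddition of an azomethine imine to an alkene.

The azomethine imine `[CH2:3]=[N+:8](C)[N-:5]C(C)=O` is a chain of three heavy atoms, N5, N8 and C3, with the acetyl group at one end. N5 carries the formal negative charge and is bonded to the carbonyl carbon of the acetyl group and to N8. N8 carries the formal positive charge, holds its methyl group and is double-bonded to C3, which bears two hydrogens. The alkene `C/[CH:9]=[CH:2]/OC` has its double bond between C2 and C9. C2 bears the methoxy oxygen and one hydrogen, C9 bears the methyl group and one hydrogen, and the methoxy and methyl groups stand trans across the double bond as drawn. Neither molecule contains a ring, and neither has a stereocentre as drawn.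

The methylene end C3 meets C2, and C3-C2 forms. N5 meets C9, and N5-C9 forms. These two new bonds join the two molecules. C3-N8 drops to a single bond, and C2-C9 drops to a single bond. The product `CO[C@@H:2]1[CH2:3][N:8](C)[N:5](C(C)=O)[C@H:9]1C` holds a new saturated ring of five atoms and carries no formal charges. C2 now bears C3 beside its methoxy group, C9 now bears N5 beside its methyl group, and both are stereocentres as drawn.

On geometries from B3LYP-D3(BJ)/def2-SVP throughout: electronic energies in the gas phase, with barriers from the separated molecules. The path computed for this step runs through the endo saddle point. Endo and exo go by the alkene's methyl group here, and not by its ether group. From B3LYP-D3(BJ)/def2-SVP to ωB97M-V/def2-TZVP this step's barrier goes from 12.7 kcal/mol to 18.9 kcal/mol: by +6.2 kcal/mol. For that change the class's median is +5.7 kcal/mol over 95 steps computed alike; eight of ten lie between +5.0 kcal/mol and +7.1 kcal/mol; this step lies inside that span. In eight of ten or more of these steps the class's median, added to the barrier at B3LYP-D3(BJ)/def2-SVP, gave the barrier at ωB97M-V/def2-TZVP to within 1.4 kcal/mol: on a next step of the class computed alike allow for that much. For this step too the sum came within the allowance: 18.4 kcal/mol, 0.5 kcal/mol from its barrier at ωB97M-V/def2-TZVP; taken as it is, the barrier at B3LYP-D3(BJ)/def2-SVP misses that at ωB97M-V/def2-TZVP by 6.2 kcal/mol; this step is itself among the 95 steps counted.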